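A: Start from `C=[C:8](C)[N:4](C)[CH2:1][NH2:5]`. N4 carries three carbon groups: a methyl, the methylene C1, and the alkene carbon C8. C8 in turn bears a methyl group and a terminal methylene. C1 sits between two nitrogens, N4 and the primary amino nitrogen N5.

B: And the products?

A: `C[N:4]=[CH2:1]` and `C=[C:8](C)[NH2:5]`. Read against the reactant, C8-N5 forms, N4-C8 breaks and C1-N5 breaks, while C1-N4 rises to a double bond. The reacting atoms C8, N4, C1 and N5 form a ring of four atoms at the transition state.

B: What would one say from the drawing alone?

A: A forecaster who saw only the structures expected an uneven sequence. The forecaster reasoned that C1-N5 should stretch at the outset, since the growing double bond from N4 to C1 would pay for its cleavage. It reasoned that N4 could release C8 only once that double bond was gained, so N4-C8 would give way at the end. The forecaster pictured a single transition state on a path that would show two recognisable stages. The forecaster judged the attack of N5 on C8 to be the costly part, so the transition state should lie toward the product side. For the height, it reasoned that a small cyclic arrangement with poor alignment of the bonds would be costly even with help from the lone pair on N4.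

B: Then let us walk the path. Conventions before anything else.

A: Two of them: bond orders are Wiberg bond orders in the IAO basis, and energies are given in electronic energy at B3LYP-D3(BJ)/def2-SVP in the gas phase, unless something else is named, and a barrier is counted from the minimum at the reactant end of the path.

B: Look at N5 and C8 on the way up. Where do the three bonds stand there?

A: In the calculation, at 26% of the stretch of the path in which the bonds change the electronic energy at B3LYP-D3(BJ)/def2-SVP in the gas phase is 61.8 kcal/mol above the minimum at the reactant end of the path, with C8-N5 at 1.79 Å (bond order 0.43), N4-C8 at 1.62 Å (0.83), C1-N5 at 1.48 Å (0.97).

B: Where on this stretch does the top come?

A: The calculation finds that the transition state comes at 44% of the stretch of the path in which the bonds change. As to its character: the blind forecast that the transition state would be late does not hold: judged by how far the bond changes have come, the transition state is central.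

B: How high is it?

A: The path's own level gives a barrier in electronic energy above the minimum at the reactant end of the path at B3LYP-D3(BJ)/def2-SVP in the gas phase that comes to 71.3 kcal/mol. A single-point refinement on the same geometry returns a barrier in electronic energy above the minimum at the reactant end of the path at ωB97M-V/def2-TZVP//B3LYP-D3(BJ)/def2-SVP in the gas phase that comes to 70.7 kcal/mol.

B: Against what was said from the drawing?

A: The blind forecast of 42.0 kcal/mol for the barrier in electronic energy above the minimum at the reactant end of the path at B3LYP-D3(BJ)/def2-SVP in the gas phase was 29.3 kcal/mol too low.

B: Now the two breaking bonds. Which of them moves when?

A: The midpoints tell it: N4-C8 is half changed at 42% of the stretch of the path in which the bonds change, and C1-N5 is half changed at 68% of that stretch. On the sequence, the blind forecast that C1-N5 would change before N4-C8 along the path does not hold: along the path N4-C8 changes before C1-N5.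

B: And the new bond relative to C1-N5?

A: Along the path C1-N5 lags behind C8-N5.

B: Does the profile break into parts?

A: Regarding the shape of the path, the blind forecast that the path would run in two stages does not hold: the path has a single stage.

B: Then the product end. What is left to look at is the gap between C1 and N5, and between N4 and C8, as the two fragments come apart.

A: Near the end of the stretch, at 98% of the stretch of the path in which the bonds change the electronic energy at B3LYP-D3(BJ)/def2-SVP in the gas phase is 31.0 kcal/mol above the minimum at the reactant end of the path, with C8-N5 at 1.41 Å (bond order 1.08), N4-C8 at 2.56 Å (0.01), C1-N5 at 2.23 Å (0.11).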